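What could a reader of the structures alone know here, and what not? The forecaster saw this drawing: `c1cc(C[C@@:7]([O:3][C:9](C)=[O:6])([CH2:1]Oc2ccc(C#N)cc2)C(Nc2cc(c(cc2)C#N)C(F)(F)F)=O)sc1>>[C:9]([OH:6])(C)=[O:3].s1cccc1C/[C:7](=[CH:1]/Oc1ccc(C#N)cc1)C(Nc1ccc(C#N)c(c1)C(F)(F)F)=O`. It also saw which bonds change. O6-H1 forms, while O3-C7 and C1-H1 break. Read left to right, the step is a loss of acetic acid from an acetate. In the drawing C7 carries O3, a thienylmethyl group, an amide carbonyl and C1, and C1 carries H1 and an aryloxy group. The height of the barrier and the lengths of the two breaking bonds at the transition state stand nowhere in such a drawing, so the forecaster had to reason toward them.

The forecaster pictured a transition state like a tight ion pair, with positive charge building on C7. A tertiary C7 should lower the barrier, and the thienylmethyl group should give some support. The amide carbonyl on C7 should oppose cationic character there. The cyanoaryl ring on the amide nitrogen should strengthen that effect, and the forecaster reasoned that this would cancel part of the tertiary advantage. The aryloxy group on C1 should slightly acidify H1 and should help through conjugation with the developing enol ether. The forecaster argued that entropy would change little, so the free energy barrier should stay close to the electronic barrier. Out of these considerations it expected one figure for the barrier. The forecaster reasoned that O3-C7 would be stretched at the transition state and that the destabilised cationic centre would limit it. It argued that the acidified hydrogen and the basic acetate oxygen would favour a fairly advanced transfer, with C1-H1 stretched to match.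

Each of these claims needs a number. A neural network potential named OrbMol v2 produced both geometries and energies. The potential aims to copy ωB97M-V in def2-TZVPD. A small network taught on like steps at the potential's target DFT level adjusted the electronic energies and left the geometries unchanged. Barriers count from the reactant-side minimum, as gas-phase free energy (298 K, 1 atm, low modes treated after Grimme).

How high does the step stand? The computation returns an activation barrier of 44.6 kcal/mol. The blind forecast of 41.0 kcal/mol for the barrier turned out 3.6 kcal/mol too low. The path began from one starting conformer.

And what separates the two sides of the step? Between them lies a 3.0 kcal/mol reaction energy from one end of the path to the other, the products staying together as one complex.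

The next thing to know is the state of each bond at the saddle point. GFN2-xTB yielded the Wiberg bond orders.

Take O3-C7. The reactant has O3-C7 of length 1.44 Å at the reactant end of the path, and the saddle point has an O3-C7 separation of 2.19 Å in the transition state. The forecast of 2.25 Å for O3-C7 ended up 0.06 Å too long. Its bond order there gives O3-C7 with a bond order of 0.19.

What of the two carbon-oxygen bonds at C9? The saddle point shows C9-O6 with a bond order of 1.43 and C9-O3 with a bond order of 1.46. Between the two carbons of the new double bond it shows C7-C1 with a bond order of 1.33.

And O6-H1, the bond that forms? The acetic acid product has an O6-H1 distance of 0.98 Å at the end of the path, and the saddle point has O6-H1 of length 1.39 Å at the saddle and O6-H1 with a bond order of 0.30.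

That leaves C1-H1. In bond order the saddle point has C1-H1 with a bond order of 0.51. For its length, the reactant has C1-H1 at 1.09 Å in the path's first minimum, and the saddle point has a C1-H1 distance of 1.26 Å at the saddle point. The forecast of 1.30 Å for C1-H1 lay 0.04 Å too long. A hydrogen bond that is not drawn joins a hydrogen on nitrogen to O3 at all three points. The thermal terms come from the potential without the correction.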